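Take this reaction as drawn, and read the groups at its reacting atoms: `O=[C:6]([CH:9]=[N+:7]=[N-:1])[CH2:2]c1ccccn1>>[N:1]#[N:7].O=[C:6]=[CH:9][CH2:2]c1ccccn1`.

The step drawn here, read from left to right, is a Wolff rearrangement.

What sits at the reacting atoms? C6 is the carbonyl carbon of the reactant: it carries the oxygen, the diazo carbon C9 and the methylene carbon C2. C9 bears one hydrogen and the diazo unit of N7 and N1, with the formal positive charge on N7 and the formal negative charge on N1. C2 holds two hydrogens and joins C6 to a pyridine ring, at the ring carbon next to the ring nitrogen. Which bonds change? C9-N7 breaks, and N7-N1 rises to a triple bond: N7 and N1 leave as dinitrogen. C2-C6 breaks and C2-C9 forms. C6-C9 rises to a double bond. In the organic product, C6 is bonded to the oxygen and to C9 alone, and C9 holds C2 and one hydrogen.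

As its zero a barrier has the reactant at its lowest located minimum; barriers are told in electronic energy, at B3LYP-D3(BJ)/def2-SVP; every structure stays as optimised in the gas phase; a solvent model changes the energy alone.

For this step a barrier of 43.3 kcal/mol in a conductor-like polarizable continuum model of acetonitrile stands beside one of 44.0 kcal/mol in the SMD (solvation model based on density) continuum model of acetonitrile: the change of model shifts the barrier by +0.7 kcal/mol.

With 110 steps of this class counted, the barrier shifts by a median of +0.6 kcal/mol, in eight of ten steps by +0.3 kcal/mol to +0.8 kcal/mol; this step is one of the counted; it lies within that span.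

Should a further step of the class come up, add 0.6 kcal/mol to the value in the conductor-like model of acetonitrile, and the result estimates that step's barrier in the SMD model of acetonitrile, the margin being 0.3 kcal/mol, the span's greatest distance from the median; the margin tells how well the one model's barrier can stand in for the other's, nothing on either model's accuracy.

Carried out on this step, the rule gives 43.3 kcal/mol plus 0.6 kcal/mol, that is 43.9 kcal/mol; the barrier computed in the SMD model of acetonitrile is 44.0 kcal/mol, and that leaves 0.1 kcal/mol, inside the margin; the barrier in the conductor-like model of acetonitrile, left as it is, lies 0.7 kcal/mol from the value computed in the SMD model of acetonitrile. On the same geometries the more reliable ωB97M-V/def2-TZVP puts this step's gas-phase barrier 10.4 kcal/mol lower than B3LYP-D3(BJ)/def2-SVP does.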